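Six atoms make up the ring in which the bonds change, and the fluoro member shows them: `Br/[CH:5]=[CH:6]/[CH:4]=[CH2:2].FC[CH:9]=[O:3]>>FC[C@@H:9]1[C@H:5](Br)[CH:6]=[CH:4][CH2:2][O:3]1`. Four of them, C5, C6, C4 and C2, belong to `[CH2:2]=[CH:4]/[CH:6]=[CH:5]/Br`, the partner shared by all eight members. The other two, C9 and O3, are the carbonyl carbon and oxygen of the aldehyde. C5-C9 forms and C2-O3 forms, and these two new bonds close the ring. C6-C4 rises to a double bond, while C5-C6, C4-C2 and C9-O3 each drop to a single bond. The bromine stays on C5.

What separates one member from another? Only the aldehyde changes, and the reacting atoms keep their labels throughout. The varied group sits on the methylene carbon joined to C9, outside the ring of reacting atoms. In the fluoro member this group is a single fluorine atom, and in the dimethylcarbamoyl member it is an amide carbonyl carbon. The pentafluorophenyl, 4-bromophenyl and 3,5-difluorophenyl members each carry a six-membered carbon ring with halogen atoms on it. The 3-pyridyl member has a ring with nitrogen in it, and the two furyl members have a ring with oxygen in it. These two, `O=CCc1ccco1` and `O=CCc1ccoc1`, differ in the ring position joined to the methylene carbon.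

How high is the barrier in each member? One convention serves for every energy that comes: unless something else is named, barriers are counted from the separated molecules and given in electronic energy, in the gas phase, at ωB97M-V/def2-TZVP//B3LYP-D3(BJ)/def2-SVP. The members are compared by their endo transition states, and the exo ones are left out. Take the fluoro and 3-pyridyl members first: the barrier in electronic energy above the separated molecules at ωB97M-V/def2-TZVP//B3LYP-D3(BJ)/def2-SVP in the gas phase for the fluoro member, 24.5 kcal/mol, is higher than that for the 3-pyridyl member, 22.7 kcal/mol. The next pair brings in the amide group, and the barrier in electronic energy above the separated molecules at ωB97M-V/def2-TZVP//B3LYP-D3(BJ)/def2-SVP in the gas phase for the dimethylcarbamoyl member, 25.1 kcal/mol, is higher than that for the pentafluorophenyl member, 23.6 kcal/mol. Between the two bromine- and fluorine-bearing phenyl groups, the barrier in electronic energy above the separated molecules at ωB97M-V/def2-TZVP//B3LYP-D3(BJ)/def2-SVP in the gas phase for the 4-bromophenyl member, 22.6 kcal/mol, and that for the 3,5-difluorophenyl member, 22.5 kcal/mol, are about the same. Moving the point of attachment on the furan ring gives the last pair, where the barrier in electronic energy above the separated molecules at ωB97M-V/def2-TZVP//B3LYP-D3(BJ)/def2-SVP in the gas phase for the 2-furyl member, 23.1 kcal/mol, and that for the 3-furyl member, 24.1 kcal/mol, are about the same. The eight members span a range of 2.6 kcal/mol between the lowest and the highest value of the barrier in electronic energy above the separated molecules at ωB97M-V/def2-TZVP//B3LYP-D3(BJ)/def2-SVP in the gas phase in the series.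

Does the reaction energy change along with the barrier? For the two groups without a ring, the calculation has a reaction energy of -30.7 kcal/mol in electronic energy between the separate, relaxed molecules of the two sides at ωB97M-V/def2-TZVP//B3LYP-D3(BJ)/def2-SVP in the gas phase for the fluoro member and a reaction energy of -31.7 kcal/mol in electronic energy between the separate, relaxed molecules of the two sides at ωB97M-V/def2-TZVP//B3LYP-D3(BJ)/def2-SVP in the gas phase for the dimethylcarbamoyl member. Two of the halogenated rings come to a reaction energy of -29.9 kcal/mol in electronic energy between the separate, relaxed molecules of the two sides at ωB97M-V/def2-TZVP//B3LYP-D3(BJ)/def2-SVP in the gas phase for the pentafluorophenyl member and a reaction energy of -30.8 kcal/mol in electronic energy between the separate, relaxed molecules of the two sides at ωB97M-V/def2-TZVP//B3LYP-D3(BJ)/def2-SVP in the gas phase for the 4-bromophenyl member. The next two entries are a reaction energy of -31.0 kcal/mol in electronic energy between the separate, relaxed molecules of the two sides at ωB97M-V/def2-TZVP//B3LYP-D3(BJ)/def2-SVP in the gas phase for the 3,5-difluorophenyl member and a reaction energy of -30.5 kcal/mol in electronic energy between the separate, relaxed molecules of the two sides at ωB97M-V/def2-TZVP//B3LYP-D3(BJ)/def2-SVP in the gas phase for the 3-pyridyl member. The furyl pair stands at a reaction energy of -31.4 kcal/mol in electronic energy between the separate, relaxed molecules of the two sides at ωB97M-V/def2-TZVP//B3LYP-D3(BJ)/def2-SVP in the gas phase for the 2-furyl member and a reaction energy of -30.4 kcal/mol in electronic energy between the separate, relaxed molecules of the two sides at ωB97M-V/def2-TZVP//B3LYP-D3(BJ)/def2-SVP in the gas phase for the 3-furyl member. Set against the barriers, across the series the barrier in electronic energy above the separated molecules at ωB97M-V/def2-TZVP//B3LYP-D3(BJ)/def2-SVP in the gas phase shows no usable straight-line relation with the reaction energy in electronic energy between the separate, relaxed molecules of the two sides at ωB97M-V/def2-TZVP//B3LYP-D3(BJ)/def2-SVP in the gas phase.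

How far have the two new bonds come at the saddle point? The terms for this are fixed first: by bond order is meant the Wiberg bond order in the IAO basis, by charge the IAO charge, at B3LYP-D3(BJ)/def2-SVP. In the calculation, on average the two forming bonds stand at 44% of their change in bond order at the transition state of the pentafluorophenyl member. The amide group gives a second case: on average the two forming bonds stand at 43% of their change in bond order at the transition state of the dimethylcarbamoyl member. A third comes from the fluorine atom: on average the two forming bonds stand at 42% of their change in bond order at the transition state of the fluoro member. As for the place on the path, the transition state is central in all eight members.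

How evenly do the two bonds change? The computed values include a synchronicity of 0.89 at the transition state of the 2-furyl member and a synchronicity of 0.94 at the transition state of the pentafluorophenyl member.

What of the distance between the carbon and the oxygen that join? The optimised structures have C2-O3 at 1.97 Å at the transition state of the pentafluorophenyl member and C2-O3 at 2.01 Å at the transition state of the 2-furyl member.

And the charge on the carbonyl carbon, the atom closest to the varied group? The calculation assigns C9 with a charge of 0.15 e at the transition state of the fluoro member and C9 with a charge of 0.17 e at the transition state of the dimethylcarbamoyl member.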